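Question: what does the step below do to its labelled atoms, and what are the molecules on its two sides?

As drawn in `COC(=O)CC1(CC(=O)OC)C[C:5](=[O+:6][O-:1])C1>>COC(=O)CC1(CC(=O)OC)C[C:5]2(C1)[O:6][O:1]2`, C5 carries two ring methylene groups and O6, and O6 carries O1 at the end of a three-atom chain. The step drawn here, read from left to right, is a closure of a carbonyl oxide to a dioxirane.

The reactant is a carbonyl oxide built on a cyclobutane, a ring of four carbons. C5 is one member of this ring and bears no hydrogen. The ring carbon across from C5 carries two identical side chains, each a methylene group joined to a methyl ester. In the reactant, C5 has three neighbours, and its link to O6 is drawn as a double bond. O6 bears a formal positive charge, O1 bears a formal negative charge, and a single oxygen-oxygen bond joins them.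

The product is a dioxirane. A three-membered ring of one carbon and two oxygens shares its carbon with the cyclobutane, which makes the molecule a spiro compound. The drawing shows no pair of atoms parted in this step. On the product side, C5-O1 is the new bond, and it closes the small ring. C5-O6 drops to a single bond. Both formal charges are gone: O1 and O6 are each drawn neutral, with two single bonds apiece. C5 is the spiro centre, with four single bonds to its two ring methylene groups, O6 and O1.

The geometries come from B3LYP-D3(BJ)/def2-SVP and stay the same at both levels; electronic energies in the gas phase are used throughout; a reaction energy is the difference between the reactant and the product, each at its lowest located minimum. This step's reaction energy is -21.2 kcal/mol at B3LYP-D3(BJ)/def2-SVP and -18.7 kcal/mol at B3LYP-D3(BJ)/def2-TZVP: the reaction energy shifts by +2.5 kcal/mol. Within the class, over 32 counted steps, the shift has its median at +2.0 kcal/mol; +1.1 kcal/mol to +2.6 kcal/mol holds eight of ten; not among those counted, this step lies inside that span. On a further step of the class, the class's rule gives that step's reaction energy at B3LYP-D3(BJ)/def2-TZVP as the one at B3LYP-D3(BJ)/def2-SVP plus 2.0 kcal/mol, give or take 0.9 kcal/mol, as far as that span reaches from the median; the margin tells how well the one level can stand in for the other in this class, not how accurate either is. This step by the rule: -21.2 kcal/mol plus 2.0 kcal/mol comes to -19.2 kcal/mol; the calculation at B3LYP-D3(BJ)/def2-TZVP has -18.7 kcal/mol, a gap of 0.5 kcal/mol, inside the margin; if the 2.0 kcal/mol is left out, the gap comes to 2.5 kcal/mol.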